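We begin at the metal, with the groups that sit on it: `CO[C@]1(c2cccc[n+]2[O-])CC(C)(C)C(=O)c2cc[c:2]([Br:3])cc21.[Cu:1]<-1(<-[n]2ccccc2-c2cccc[n]21)[N:4]1C(=O)CCC1>>[Cu:1]<-1([c:2]2ccc3c([C@](c4[n+](cccc4)[O-])(OC)CC(C)(C3=O)C)c2)([N:4]2CCCC2=O)([Br:3])<-[n]2ccccc2-c2cccc[n]21`. At the start Cu1 carries bipyridine and a deprotonated pyrrolidinone. OrbMol v2 (a neural network potential) provided both energies and geometries. The two drawn molecules lie together as one complex at the start. We read the partner next: Br3 sits on C2 of a benzene ring, and that ring is fused to a six-membered ring holding a ketone, a carbon with two methyl groups and a carbon that bears a methoxy group and a pyridine oxide. The aryl halide is not yet bound to Cu1 at the start, and its approach is part of the climb. By the drawing, Cu1-C2 and Cu1-Br3 form, and C2-Br3 breaks. As drawn, the step is an oxidative addition of an aryl halide to a neutral copper complex. The complex was taken as a singlet throughout.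

The forecaster saw the drawing, the kind of step, the method and a note on the starting form, and no number. The forecaster reasoned that the electron-rich copper had to be oxidised to a crowded, high-energy state, and it looked for a substantial barrier. It credited the anionic N4 with pushing up the filled metal orbitals, and it took the ketone para to C2 as an acceptor that eased the negative charge building at C2. The forecaster judged that the quaternary carbon and the pyridine oxide sat too far from C2 to interfere, although the polar oxide might hold the starting complex together and add a little to the climb. In the gas phase, it reasoned, nothing around the complex helped to carry separated charge at the saddle point. It judged that the new bonds to Cu1 did not fully repay the broken C2-Br3 bond and the crowding around the metal, and it called the step uphill. It pictured a late saddle point in which Cu1, C2 and Br3 formed a triangle, with Cu1-C2 already near its final length and C2-Br3 stretched well past its normal one.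

Now we go to the calculation, and we ask what the climb costs. OrbMol v2 imitates ωB97M-V/def2-TZVPD; a small network taught at this level on similar steps corrected its electronic energies. Zero-point energy is left out of the electronic energies. Counting starts at the starting form, in gas-phase electronic energy. We write down a barrier of 24.9 kcal/mol. A single arrangement and conformer of the partners was followed, and a lower one is not ruled out. The end lies 17.2 kcal/mol above the start. The product form sits behind a return barrier of 7.7 kcal/mol. We put the forecast energies beside these. The guess of 30.0 kcal/mol for the barrier lay 5.1 kcal/mol too high. The guess for the end minus the start, 10.0 kcal/mol, turned out 7.2 kcal/mol too low.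

Next we sketch the bonds around Cu1. C2-Br3 goes from 1.90 Å in the reactant form to 2.25 Å at the saddle point and to 3.08 Å in the product form. Cu1-C2 goes from 2.04 Å at the saddle to 1.90 Å in the product form, and Cu1-Br3 is 2.36 Å at the transition state and 2.33 Å in the product form. At the saddle point Cu1-N4 is 1.96 Å, in the product form 1.89 Å. We add the angles to the sketch. At the saddle point the angle C2-Cu1-Br3 is 61°, in the product form 93°, and the angle N4-Cu1-C2 moves from 95° at the transition state to 80° in the product form. Last, we hold the forecast lengths against the sketch. On Cu1-C2 at the saddle point the forecaster named 2.00 Å, which is 0.04 Å too short, and on C2-Br3 at the transition state the forecaster offered 2.20 Å, which is 0.05 Å too short. Copper holds one nitrogen of the chelating ligand only loosely at the end of this step.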